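Start with what stands on the reacting atoms. In `CC(C)(C)[N+:9](=[CH2:2])[O-:3]` a tert-butyl group stands on N9, and C2 carries two hydrogens. In `FC(F)C[C:5]#[CH:6]` C6 is the terminal carbon with its hydrogen, while C5 carries a methylene group that leads to a carbon with two fluorines. The whole step is `CC(C)(C)[N+:9](=[CH2:2])[O-:3].FC(F)C[C:5]#[CH:6]>>CC(C)(C)[N:9]1[CH2:2][CH:6]=[C:5](CC(F)F)[O:3]1`.

The step drawn here, read from left to right, is a 1,3-dipolar cycloaddition of a nitrone to an alkyne.

What must change? C2-C6 forms and O3-C5 forms, so a ring of five atoms closes. C2-N9 drops to a single bond, and C5-C6 drops from a triple to a double bond.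

What would you estimate from the drawing alone? The forecaster reasoned that the unsubstituted nitrone carbon should be open and reactive. It thought that the fluorines would help only slightly behind their methylene. It reasoned that the alkyne would have to bend at both carbons. The path as drawn should carry the lower of the two possible barriers. For the overall balance, the forecaster reasoned that two pi bonds would be traded for two sigma bonds. It expected that trade to release energy.

How high is the barrier, then? The setting, unless another is named: electronic energy, ωB97M-V/def2-TZVP//B3LYP-D3(BJ)/def2-SVP, the gas phase, with a barrier measured from the separated molecules. The calculation gives a barrier of 10.8 kcal/mol above the separated molecules, in electronic energy at ωB97M-V/def2-TZVP//B3LYP-D3(BJ)/def2-SVP in the gas phase. The blind forecast of 15.0 kcal/mol for the barrier in electronic energy above the separated molecules at ωB97M-V/def2-TZVP//B3LYP-D3(BJ)/def2-SVP in the gas phase was 4.2 kcal/mol too high.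

Is that the only number you can quote for this saddle point? Walk through the kinds of energy. Zero-point energy is the vibrational energy that a molecule keeps even in its lowest state. That term brings you to a barrier of 11.9 kcal/mol above the separated molecules, in electronic energy with zero-point energy at ωB97M-V/def2-TZVP//B3LYP-D3(BJ)/def2-SVP in the gas phase. Next comes a barrier of 11.5 kcal/mol above the separated molecules, in enthalpy at ωB97M-V/def2-TZVP//B3LYP-D3(BJ)/def2-SVP in the gas phase.

What about free energy? Here you read a barrier of 24.6 kcal/mol above the separated molecules, in free energy (harmonic, 1 atm) at ωB97M-V/def2-TZVP//B3LYP-D3(BJ)/def2-SVP in the gas phase. Treat the low modes differently and you reach a barrier of 25.5 kcal/mol above the separated molecules, in free energy (low modes after Grimme, 1 atm) at ωB97M-V/def2-TZVP//B3LYP-D3(BJ)/def2-SVP in the gas phase. Now change the standard state, and the harmonic route gives a barrier of 22.7 kcal/mol above the separated molecules, in free energy (harmonic, 1 M) at ωB97M-V/def2-TZVP//B3LYP-D3(BJ)/def2-SVP in the gas phase. The low-mode route then gives a barrier of 23.6 kcal/mol above the separated molecules, in free energy (low modes after Grimme, 1 M) at ωB97M-V/def2-TZVP//B3LYP-D3(BJ)/def2-SVP in the gas phase. Seen from the geometry's own level, at B3LYP-D3(BJ)/def2-SVP in the gas phase, free energy (harmonic, 1 M) in place of electronic energy raises the barrier, counted from the separated molecules, by 11.9 kcal/mol.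

Now keep the geometries and change the method. The barrier in electronic energy above the separated molecules in the gas phase, always with the saddle point and the minima on both sides as optimised at B3LYP-D3(BJ)/def2-SVP, comes to 4.1 kcal/mol at B3LYP-D3(BJ)/def2-SVP, 6.5 kcal/mol at M06-2X/6-31G(d), 6.8 kcal/mol at ωB97X-D/def2-SVP, 12.6 kcal/mol at ωB97X-D/def2-TZVP and 10.8 kcal/mol at ωB97M-V/def2-TZVP. What does each switch amount to? In electronic energy in the gas phase, the change from B3LYP-D3(BJ)/def2-SVP to M06-2X/6-31G(d)//B3LYP-D3(BJ)/def2-SVP raises the barrier, counted from the separated molecules, by 2.4 kcal/mol. Likewise, in electronic energy in the gas phase, the change from B3LYP-D3(BJ)/def2-SVP to ωB97X-D/def2-SVP//B3LYP-D3(BJ)/def2-SVP raises the barrier, counted from the separated molecules, by 2.7 kcal/mol. Last of the three, in electronic energy in the gas phase, the change from B3LYP-D3(BJ)/def2-SVP to ωB97X-D/def2-TZVP//B3LYP-D3(BJ)/def2-SVP raises the barrier, counted from the separated molecules, by 8.5 kcal/mol.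

Where does the step lead? The path shows a reaction energy of -45.6 kcal/mol between the minima at the two ends of the path, in electronic energy at ωB97M-V/def2-TZVP//B3LYP-D3(BJ)/def2-SVP in the gas phase. The geometry's level gives a reaction energy of -43.2 kcal/mol between the minima at the two ends of the path, in electronic energy at B3LYP-D3(BJ)/def2-SVP in the gas phase. The two sides show a reaction energy of -52.4 kcal/mol between the separate, relaxed molecules of the two sides, in electronic energy at ωB97M-V/def2-TZVP//B3LYP-D3(BJ)/def2-SVP in the gas phase. The blind forecast of -42.0 kcal/mol for the reaction energy in electronic energy between the separate, relaxed molecules of the two sides at ωB97M-V/def2-TZVP//B3LYP-D3(BJ)/def2-SVP in the gas phase was 10.4 kcal/mol too high.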